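`O[CH:5]=[O:2].[H]/N=[C:3](/C)[OH:9]`

Two bonds have to be made here, O9-C5 and C3-O2, and one bond, C3-O9, has to be broken. The partners are formic acid, `O[CH:5]=[O:2]`, and the imidic acid `[H]/N=[C:3](/C)[OH:9]`. In the product, `[H]/N=[C:3](/C)[O:2][CH:5](O)[OH:9]`, the hydroxyl group O9 has moved from C3 to the formyl carbon C5, and the former carbonyl oxygen O2 now bridges C3 and C5. As drawn, C5-O2 drops to a single bond. The four atoms O9, C5, O2 and C3 are the ones that matter, and at the transition state the reacting atoms form a ring of four atoms.

Reading this as a chemist who wants to know what the swap costs, I put three questions. How high is the barrier? Where on the path does the transition state lie? And does C3 take up its new oxygen while the old one leaves, or is there an order between these two events?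

Two conventions have to be fixed for what comes next. On the energies: energies are given in electronic energy at B3LYP-D3(BJ)/def2-SVP in the gas phase, unless something else is named, and a barrier is counted from the complex of the two partners. On the bonding: bond orders are Wiberg bond orders in the IAO basis and charges are IAO charges.

Now walk the path from the reactant end. The thing to watch on the way up is the hydroxyl oxygen O9, held by C3 and facing C5, and across the ring the gap between C3 and O2. The calculation finds that at 27% of the stretch of the path in which the bonds change the electronic energy at B3LYP-D3(BJ)/def2-SVP in the gas phase is 44.1 kcal/mol above the complex of the two partners, with O9-C5 at 1.90 Å (bond order 0.24), C3-O2 at 2.13 Å (0.08), C3-O9 at 1.59 Å (0.77).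

Where is the top? In the computed path the transition state comes at 48% of the stretch of the path in which the bonds change. The climb to that point is a barrier in electronic energy above the complex of the two partners at B3LYP-D3(BJ)/def2-SVP in the gas phase that comes to 59.7 kcal/mol. A single-point check on the same geometries gives a barrier in electronic energy above the complex of the two partners at ωB97M-V/def2-TZVP//B3LYP-D3(BJ)/def2-SVP in the gas phase that comes to 58.9 kcal/mol.

The next thing to look at is the carbon C3, which trades one oxygen for another. Do the two events at this carbon keep pace? The bond orders settle it: along the path C3-O2 lags behind C3-O9.

What remains is the product end of the stretch, where the question is how the three distances in the ring stand once the hydroxyl group sits on C5 and O2 is tied to C3. There, at 97% of the stretch of the path in which the bonds change the electronic energy at B3LYP-D3(BJ)/def2-SVP in the gas phase is 20.0 kcal/mol above the complex of the two partners, with O9-C5 at 1.40 Å (bond order 0.96), C3-O2 at 1.44 Å (0.90), C3-O9 at 2.26 Å (0.03).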